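`FC(F)(F)[c:5]1[n:7][n:8][n:4](-c2ccoc2)[n:6]1`

Two bonds have to go, C5-N7 and N4-N8, and the step as drawn makes no link between atoms that were apart: `FC(F)(F)[c:5]1[n:7][n:8][n:4](-c2ccoc2)[n:6]1>>FC(F)(F)[C:5]#[N+:6][N-:4]c1ccoc1.[N:7]#[N:8]`. As drawn, from left to right, this step is a loss of dinitrogen from a 2-substituted tetrazole to a nitrile imine. The starting material is a five-membered ring of one carbon and four nitrogens, running C5, N7, N8, N4, N6 and back to C5. C5 carries a trifluoromethyl group. N4 carries a furan ring, bound through a ring carbon that has no bond to the ring oxygen. N7 and N8 are bonded to each other and stand between C5 and N4 in the ring. With C5-N7 and N4-N8 broken, the ring is open and N7 and N8 leave as one small molecule, dinitrogen, with N7-N8 drawn as a triple bond. The other product is an open chain. The trifluoromethyl group stands at one end on C5, and C5-N6 is drawn as a triple bond. N6 bears a formal positive charge and N4 a formal negative charge. The furan ring stands at the other end on N4. On this side C5 and N4 each have two neighbours. Each reaction energy is taken between the separate, relaxed molecules of the two sides; electronic energies in the gas phase are used throughout; the geometries come from B3LYP-D3(BJ)/def2-SVP and stay the same at both levels. For this step the calculation gives a reaction energy of 19.1 kcal/mol at M06-2X/def2-TZVP and of 22.3 kcal/mol at ωB97M-V/def2-TZVP, a shift of +3.2 kcal/mol. In this class, with 274 steps counted, the same change of level shifts the reaction energy by +3.6 kcal/mol in the median, by +3.0 kcal/mol to +5.4 kcal/mol in eight of ten; this step, one of those counted, lies inside that span. For a further step of this class, add 3.6 kcal/mol to its reaction energy at M06-2X/def2-TZVP to estimate the one at ωB97M-V/def2-TZVP, give or take 1.8 kcal/mol, as far as that span reaches from the median; the margin is on the shift between the two levels alone, not on how accurate either level is. This step by the rule: 19.1 kcal/mol plus 3.6 kcal/mol comes to 22.7 kcal/mol, against 22.3 kcal/mol at ωB97M-V/def2-TZVP; the difference, 0.4 kcal/mol, is inside the margin.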